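In the drawn reaction, `C[C@H:7]1[CH:3]=[C:4](c2ccc([N+](=O)[O-])cc2)[CH2:2][C:8]1=[O:1]>>C/[CH:7]=[CH:3]/[C:4](c1ccc([N+](=O)[O-])cc1)=[CH2:2].[C-:8]#[O+:1]`, a methyl group and one hydrogen sit on C7, a para-nitrophenyl group sits on C4, two hydrogens sit on C2, and O1 is double-bonded to the carbonyl carbon C8. The step drawn here, read from left to right, is a cheletropic loss of carbon monoxide from a cyclic ketone to a diene. The left side holds one molecule, a ketone with five atoms in its ring. Within that ring C8 is bonded to C7 and to C2, and a carbon-carbon double bond joins C3, which carries one hydrogen, to C4. C7 is a stereocentre, drawn with a defined configuration. The right side holds two molecules. One is an open-chain diene whose four diene carbons run C7, C3, C4, C2, with the methyl group at the C7 end and a bare methylene at the C2 end. The other is carbon monoxide, made of C8 and O1 alone and drawn with a triple bond, a formal negative charge on C8 and a formal positive charge on O1. Two bonds break, C7-C8 and C2-C8, and both belong to C8, which leaves the ring with O1 attached. No bond joins two atoms on the right side that were unbonded on the left. C7 is no stereocentre on the right side. C7-C3 rises to a double bond, drawn trans, C4-C2 rises to a double bond, and C3-C4 drops to a single bond. C8-O1 rises to a triple bond. The energies are electronic, in the gas phase; a reaction energy is the difference between the separate, relaxed molecules of the two sides; one set of geometries, optimised at B3LYP-D3(BJ)/def2-SVP, serves both levels. This step's reaction energy reads 30.0 kcal/mol at B3LYP-D3(BJ)/def2-SVP and 24.4 kcal/mol at ωB97M-V/def2-TZVP; that is a shift of -5.6 kcal/mol. In this class, with 454 steps counted, the shift has a median of -4.6 kcal/mol, eight of ten from -6.5 kcal/mol to -3.4 kcal/mol; among those counted, this step lies inside that span. For a further step of this class, the reaction energy at ωB97M-V/def2-TZVP is estimated as the one at B3LYP-D3(BJ)/def2-SVP less 4.6 kcal/mol, allowing 1.9 kcal/mol (how far that span reaches from its median); that margin is on the change of level alone. This step by the rule: 30.0 kcal/mol less 4.6 kcal/mol comes to 25.4 kcal/mol; at ωB97M-V/def2-TZVP the calculation gives 24.4 kcal/mol; the two values lie 1.0 kcal/mol apart, inside the margin.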